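How high is the barrier for the step in front of you? Here it is, as drawn: `n1cn2c(=O)n([n:9]nc2c1C(N)=O)-c1cccc2c1cccc2.C=C[CH2:7][Br:3]>>c1(n2cnc(c2n[n+:9](n1-c1cccc2ccccc21)[CH2:7]C=C)C(N)=O)=O.[Br-:3]`. The change drawn is an SN2 attack on an alkyl halide by a pyridine-type nitrogen.

Read the drawing with me. On the left you have two molecules, the substrate and the allyl bromide. The substrate has a six-membered ring fused to a five-membered ring, with a carboxamide group on the five-membered ring and a naphthyl group on a nitrogen of the six-membered ring.

Which bonds change? N9-C7 forms and C7-Br3 breaks. What sits beside the reacting atoms? N9 has two ring nitrogens as neighbours, and one of them bears the naphthyl group. C7 is a methylene carbon joined to the carbon-carbon double bond and to Br3. In the product N9 carries a positive charge, and the second product is bromide. That leaves you three questions: how long are these two bonds at the transition state, which partner gives up charge, and how high is the climb?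

Take the lengths. In the calculation, the allyl bromide has a C7-Br3 separation of 1.96 Å at the start of the path. The saddle point has 1.85 Å for N9-C7 and 2.80 Å for C7-Br3 at the saddle. The product has an N9-C7 distance of 1.49 Å in the path's last minimum.

Charges and Wiberg bond orders are from GFN2-xTB. How far has each bond changed at the saddle point, then? The computed structure has an N9-C7 bond order of 0.53 in the transition state, beside a C7-Br3 bond order of 0.20. Which partner gives charge? The substrate has given up charge at the transition state, and the allyl bromide has taken up charge at the transition state.

A neural network potential named OrbMol v2 produced the geometries and energies. One convention for what comes next: barriers count from the isolated molecules, in gas-phase free energy (Grimme's treatment of low modes, 298 K, 1 atm), unless noted. How high, then? The substrate and the allyl bromide face a 50.5 kcal/mol barrier. The path was traced from a single starting conformer. The potential aims to copy ωB97M-V/def2-TZVPD.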